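`C[C:3](F)=[C:8]=O.C1[CH:5]=[CH:9]1`

Take C3-C9 and C8-C5, the two bonds that have to be made in `C[C:3](F)=[C:8]=O.C1[CH:5]=[CH:9]1>>C[C@@:3]1(F)[C:8](=O)[C@H:5]2C[C@@H:9]12`. The step drawn here, read from left to right, is a [2+2] cycloaddition of a ketene with an alkene to a cyclobutanone. And what has to give way? No bond is cut outright: C3-C8 drops to a single bond, and C5-C9 drops to a single bond.

What are the two molecules? The one on the left is a ketene whose substituted end carries two different groups. C3 bears a methyl group and a fluorine atom, and it is double-bonded to C8. C8 bears no hydrogen and no substituent: it has C3 on one side and a double bond to the oxygen on the other. The partner is cyclopropene, a three-membered ring made of C5, C9 and one unlabelled methylene carbon. C5 and C9 each bear one hydrogen, and the ring's double bond joins them.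

Which atom pairs with which? Read it off the labels: C3, with its methyl group and fluorine, is joined to C9, and C8, the carbon attached to oxygen, is joined to C5.

What is new in the product? A four-membered ring of C3, C8, C5 and C9 now stands fused to the three-membered ring, and the two rings share the C5-C9 bond. C3 now bears four single bonds, to methyl, fluorine, C8 and C9. C8 is a ketone carbon. C5 and C9 each bear their hydrogen and the methylene carbon, and the product is drawn with a defined configuration at C3, C5 and C9.

Electronic energies in the gas phase, barriers from the separated molecules; both levels on geometries from B3LYP-D3(BJ)/def2-SVP. At B3LYP-D3(BJ)/def2-SVP this step's barrier is 2.1 kcal/mol, at B3LYP-D3(BJ)/def2-TZVP 5.2 kcal/mol: a move by +3.1 kcal/mol. Its class, 87 steps computed alike, has a median of +2.9 kcal/mol for that change, with eight of ten from +2.0 kcal/mol to +4.0 kcal/mol: this step lies inside that span. What to allow for on a next step of this class computed alike: 1.1 kcal/mol around the barrier at B3LYP-D3(BJ)/def2-SVP with the class's median added, as in eight of ten or more of these steps. For this step the sum is 5.0 kcal/mol and the barrier at B3LYP-D3(BJ)/def2-TZVP 5.2 kcal/mol: 0.2 kcal/mol apart, within the allowance; with nothing added the two barriers lie 3.1 kcal/mol apart; this step is itself among the 87 steps counted.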